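`C/[N:2]=[C:9](\C1CC1)[CH-:1][N+:3]#[C:4]c1cccc(C#N)c1`

One position varies in this series, the group on C4, and six aryl groups are tried there: 3-cyanophenyl, 3,5-difluorophenyl, 4-bromophenyl, 4-chlorophenyl, 3-fluorophenyl and 3-chlorophenyl. What has to be known before a single energy means anything? The structure comes to mind at once, so take the 3-cyanophenyl member, drawn with its labels: `C/[N:2]=[C:9](\C1CC1)[CH-:1][N+:3]#[C:4]c1cccc(C#N)c1>>C[n:2]1[c:9](C2CC2)[cH:1][n:3][c:4]1-c1cccc(C#N)c1`.

Read along the chain on the left. N2 carries a methyl group and a double bond to C9; C9 carries the cyclopropyl group and is joined to C1; C1 is joined to N3; and N3 is triply bonded to C4, which carries the aryl ring. The drawing places a minus on C1 and a plus on N3. One new bond is drawn, C4-N2, and none is drawn as broken. The product `C[n:2]1[c:9](C2CC2)[cH:1][n:3][c:4]1-c1cccc(C#N)c1` holds a five-membered ring with two nitrogen atoms. The atoms N2, C9, C1, N3 and C4 make up that ring, and the same closure is drawn in all six members. In a drawing with localised bonds, C9-N2 drops to a single bond, C1-C9 rises to a double bond, and C4-N3 drops to a double bond.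

What, then, differs from member to member? The methyl and cyclopropyl groups stay the same throughout, and the difference lies in the aryl ring on C4, in the kind of group it bears and in the place of that group. Sorting by place gives three sets. The 3-cyanophenyl, 3-fluorophenyl and 3-chlorophenyl members each bear one group meta to the ring carbon joined to C4. The 3,5-difluorophenyl member `C/N=C(/[CH-][N+]#Cc1cc(F)cc(F)c1)C1CC1` bears two fluorine atoms, both meta. The 4-bromophenyl member `C/N=C(/[CH-][N+]#Cc1ccc(Br)cc1)C1CC1` and the 4-chlorophenyl member `C/N=C(/[CH-][N+]#Cc1ccc(Cl)cc1)C1CC1` bear their halogen para. In every case the varied group stands outside the new ring.

A drawing gives connections and stops there: it carries no height and no distance. So the open questions need stating plainly. Does a change outside the ring reach the barrier at all? Do members that share a place on the aryl ring also share a barrier? And does any other quantity move from member to member along with it?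

Energies need a convention, and here it is: unless the sentence names something else, read every energy as electronic energy at ωB97M-V/def2-TZVP on geometries from B3LYP-D3(BJ)/def2-SVP in the gas phase and every barrier as measured from the minimum at the reactant end of the path. How high, then, is the climb in each member? In rising order of the barrier in electronic energy above the minimum at the reactant end of the path at ωB97M-V/def2-TZVP//B3LYP-D3(BJ)/def2-SVP in the gas phase: the 3-chlorophenyl member, 2.2 kcal/mol, and the 3,5-difluorophenyl member, 2.3 kcal/mol, and the 3-cyanophenyl member, 2.3 kcal/mol, and the 3-fluorophenyl member, 2.6 kcal/mol, and the 4-bromophenyl member, 2.9 kcal/mol, and the 4-chlorophenyl member, 2.9 kcal/mol, about the same. The series spans a range of 0.7 kcal/mol between the lowest and the highest value of the barrier in electronic energy above the minimum at the reactant end of the path at ωB97M-V/def2-TZVP//B3LYP-D3(BJ)/def2-SVP in the gas phase in the series.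

A barrier describes the start of the path and leaves its end open. Where does the path end in each member, and does the reaction energy go along with the barrier here? Among the members with one meta group, the calculation finds a reaction energy of -69.1 kcal/mol in electronic energy between the minima at the two ends of the path at ωB97M-V/def2-TZVP//B3LYP-D3(BJ)/def2-SVP in the gas phase for the 3-cyanophenyl member. Beside it stands a reaction energy of -68.7 kcal/mol in electronic energy between the minima at the two ends of the path at ωB97M-V/def2-TZVP//B3LYP-D3(BJ)/def2-SVP in the gas phase for the 3-fluorophenyl member. The third of that set has a reaction energy of -68.1 kcal/mol in electronic energy between the minima at the two ends of the path at ωB97M-V/def2-TZVP//B3LYP-D3(BJ)/def2-SVP in the gas phase for the 3-chlorophenyl member. With two meta fluorine atoms, the path ends at a reaction energy of -69.2 kcal/mol in electronic energy between the minima at the two ends of the path at ωB97M-V/def2-TZVP//B3LYP-D3(BJ)/def2-SVP in the gas phase for the 3,5-difluorophenyl member. The para set opens with a reaction energy of -68.6 kcal/mol in electronic energy between the minima at the two ends of the path at ωB97M-V/def2-TZVP//B3LYP-D3(BJ)/def2-SVP in the gas phase for the 4-bromophenyl member. Its partner has a reaction energy of -68.6 kcal/mol in electronic energy between the minima at the two ends of the path at ωB97M-V/def2-TZVP//B3LYP-D3(BJ)/def2-SVP in the gas phase for the 4-chlorophenyl member.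

The sceptic's next demand concerns the saddle point itself, and a further definition is due: by bond order is meant the Wiberg bond order in the IAO basis, by charge the IAO charge, at B3LYP-D3(BJ)/def2-SVP. With that settled, how far has the new bond come when the top of the climb is reached? The transition state is early in all six members. That statement deserves its numbers. For the members with one meta group, C4-N2 stands at 6% of its change in bond order at the transition state of the 3-cyanophenyl member, C4-N2 stands at 4% of its change in bond order at the transition state of the 3-fluorophenyl member and C4-N2 stands at 6% of its change in bond order at the transition state of the 3-chlorophenyl member. Turning to the difluoro case, C4-N2 stands at 6% of its change in bond order at the transition state of the 3,5-difluorophenyl member. For the para set, C4-N2 stands at 5% of its change in bond order at the transition state of the 4-bromophenyl member, and C4-N2 stands at 5% of its change in bond order at the transition state of the 4-chlorophenyl member.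

A percentage of bond order is one measure; a distance is another, and it can be checked separately. At what separation of the two reacting atoms does the saddle point stand? The optimised structures of the one-group meta set have C4-N2 at 2.69 Å at the transition state of the 3-cyanophenyl member, C4-N2 at 2.75 Å at the transition state of the 3-fluorophenyl member and C4-N2 at 2.68 Å at the transition state of the 3-chlorophenyl member. The remaining three show C4-N2 at 2.71 Å at the transition state of the 3,5-difluorophenyl member, C4-N2 at 2.73 Å at the transition state of the 4-bromophenyl member and C4-N2 at 2.73 Å at the transition state of the 4-chlorophenyl member.

One question remains, and it concerns the atom that bears the varied ring and takes up the new bond. What does the start of the path look like at that atom? The one-group meta set carries a charge of 0.02 e on C4 at the reactant end of the path for the 3-cyanophenyl member, a charge of 0.03 e on C4 at the reactant end of the path for the 3-fluorophenyl member and a charge of 0.03 e on C4 at the reactant end of the path for the 3-chlorophenyl member. The other three carry a charge of 0.04 e on C4 at the reactant end of the path for the 3,5-difluorophenyl member, a charge of 0.02 e on C4 at the reactant end of the path for the 4-bromophenyl member and a charge of 0.02 e on C4 at the reactant end of the path for the 4-chlorophenyl member. And what stands on the same atom at the saddle point? The one-group meta set has a charge of 0.13 e on C4 at the transition state of the 3-cyanophenyl member, a charge of 0.17 e on C4 at the transition state of the 3-fluorophenyl member and a charge of 0.14 e on C4 at the transition state of the 3-chlorophenyl member. For the other three the calculation has a charge of 0.15 e on C4 at the transition state of the 3,5-difluorophenyl member, a charge of 0.17 e on C4 at the transition state of the 4-bromophenyl member and a charge of 0.17 e on C4 at the transition state of the 4-chlorophenyl member. Can a straight line be drawn through the barriers against the starting charges on C4? Across the series the barrier in electronic energy above the minimum at the reactant end of the path at ωB97M-V/def2-TZVP//B3LYP-D3(BJ)/def2-SVP in the gas phase shows no usable straight-line relation with the charge on C4 at the reactant end of the path.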